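`O[CH:4]=[O:8].N[C:1]#[C:9]O`

Student: How high is the barrier of this ring closure, and how far does the number move when the level of theory changes?

Tutor: Start with the ring of atoms in which the bonds change. At the saddle point the reacting atoms C9, C4, O8 and C1 form a ring of four atoms. Two molecules come in: `O[CH:4]=[O:8]`, which brings the carbonyl pair C4 and O8, and `N[C:1]#[C:9]O`, which brings the triple-bonded pair C1 and C9. C1 carries the amino group and C9 a hydroxyl group. In the product `N[C:1]1=[C:9](O)[CH:4](O)[O:8]1` two bonds are new. C9-C4 forms, and C1-O8 forms. The carbonyl bond C4-O8 drops to a single bond. The triple bond C9-C1 is drawn as a double bond in the product.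

That is all the drawn structures tell us. The questions that remain are about energy. How high is the climb from the two molecules to this saddle point? What do the other levels give for the same climb?

A word on how the numbers arise. The saddle point and the minima on both sides were optimised at B3LYP-D3(BJ)/def2-SVP, and every other level is a single point on those geometries. Before any energy comes the convention: what follows is electronic energy at B3LYP-D3(BJ)/def2-SVP in the gas phase wherever nothing else is named, with each barrier counted from the separated molecules.

Now the barriers. The calculation finds that on the geometries optimised at B3LYP-D3(BJ)/def2-SVP, the saddle point's and those of the minima on both sides, the barrier in electronic energy above the separated molecules in the gas phase comes to 36.4 kcal/mol at B3LYP/def2-SVP, 36.9 kcal/mol at M06-2X/def2-TZVP, 33.6 kcal/mol at ωB97M-V/def2-TZVP and 32.6 kcal/mol at B3LYP-D3(BJ)/def2-SVP.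

The functional appears there with and without its dispersion term, and the calculation gives that difference directly: at B3LYP-D3(BJ)/def2-SVP, in electronic energy, the D3(BJ) dispersion term lowers the barrier, counted from the separated molecules, by 3.8 kcal/mol.

Then come the shifts against the geometry's own level, one functional at a time. Going from B3LYP-D3(BJ)/def2-SVP to M06-2X/def2-TZVP//B3LYP-D3(BJ)/def2-SVP, in electronic energy in the gas phase, raises the barrier, counted from the separated molecules, by 4.3 kcal/mol. Going from B3LYP-D3(BJ)/def2-SVP to ωB97M-V/def2-TZVP//B3LYP-D3(BJ)/def2-SVP, in electronic energy in the gas phase, moves the barrier, counted from the separated molecules, by 1.0 kcal/mol, which counts as about the same.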